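Frontier orbital energies open this case, and the step they belong to is drawn as `CC[C:9]#[N+:3][CH2-:8].C1CC1[N:1]=[CH2:7]>>CC[C:9]1=[N:3][CH2:8][N:1](C2CC2)[CH2:7]1`. Partner A is `[CH2-:8][N+:3]#[C:9]CC`, which bears N3, C8 and C9, and partner B is `[CH2:7]=[N:1]C1CC1`, which bears N1 and C7. For partner A the calculation places the HOMO of partner A at -5.3 eV at B3LYP-D3(BJ)/def2-SVP and the LUMO of partner A at -0.1 eV at B3LYP-D3(BJ)/def2-SVP. Partner B has the HOMO of partner B at -7.0 eV at B3LYP-D3(BJ)/def2-SVP and the LUMO of partner B at -0.3 eV at B3LYP-D3(BJ)/def2-SVP. Orbital energies describe the separate molecules, and the drawn structures must now say what has to happen between them.

As drawn, from left to right, this step is a 1,3-dipolar cycloaddition of a nitrile ylide to an imine.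

Two bonds form as drawn, C9-C7 and C8-N1. C9 carries the ethyl group and is bonded to N3, while C8 is the methylene end on the other side of N3. C7 is the methylene carbon of the carbon-nitrogen double bond, and N1 carries the cyclopropyl group. C7-N1 drops to a single bond, and C9-N3 drops from a triple to a double bond. The product as drawn holds a five-membered ring, with a three-membered ring attached to it. Several questions are open at this stage. Which partner gives electrons to the other? How far have the forming bonds come at the transition state? Where on the path does that structure lie? What does the step cost, and where does it end?

Take the electrons to begin with. Pairing the orbitals across the two partners, the gap from the HOMO of partner A to the LUMO of partner B at B3LYP-D3(BJ)/def2-SVP, 5.0 eV, is smaller than the gap from the HOMO of partner B to the LUMO of partner A at B3LYP-D3(BJ)/def2-SVP, 6.9 eV. By bond order is meant the Wiberg bond order in the IAO basis, by charge the IAO charge, at B3LYP-D3(BJ)/def2-SVP. In the calculation, partner A has given up 0.17 e of charge at the transition state, and partner B has taken up 0.17 e of charge at the transition state.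

Now the geometry. The optimised saddle point has C9-C7 at 2.27 Å and C8-N1 at 2.44 Å at the transition state. The same two bonds end as C9-C7 measuring 1.52 Å at the product end of the path and C8-N1 measuring 1.47 Å. How far has each come in electronic terms? Here the bond order of C9-C7 at the transition state, 0.31, is larger than that of C8-N1, 0.22. Expressed as progress, C9-C7 has covered 31% of the way to its product bond order at the transition state, and C8-N1 has covered 21% of the way to its product bond order. The bonds already present in the reacting framework show C7-N1 with a bond order of 1.66 and C8-N3 with a bond order of 1.51. On average the two forming bonds stand at 26% of their change in bond order. Along the path as computed, the transition state is early, and the path has a single stage.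

Only now does the height of the step come into question. Barriers are counted from the separated molecules; unless something else is named they are given in electronic energy with zero-point energy, in the gas phase, at PBE0-D3(BJ)/def2-SVP//B3LYP-D3(BJ)/def2-SVP. The climb comes out as a 3.0 kcal/mol barrier in electronic energy with zero-point energy above the separated molecules at PBE0-D3(BJ)/def2-SVP//B3LYP-D3(BJ)/def2-SVP in the gas phase. What does it take to bend each partner into shape, and what do the bent partners return? In electronic energy, the 11.0 kcal/mol of electronic energy to distort partner A, the 5.2 kcal/mol of electronic energy to distort partner B and the electronic interaction energy of -13.3 kcal/mol between them add up to the barrier of 2.9 kcal/mol in electronic energy above the separated molecules at B3LYP-D3(BJ)/def2-SVP in the gas phase. Where, finally, does the step end? The calculation closes it with a reaction energy in electronic energy with zero-point energy between the separate, relaxed molecules of the two sides at PBE0-D3(BJ)/def2-SVP//B3LYP-D3(BJ)/def2-SVP in the gas phase that comes to -68.7 kcal/mol.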